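The bonds to be made and broken can be read from the two sides of `COC(=O)[C:8](/[CH:5]=[N:7]/c1cccc(F)c1)=[N+:3]=[N-:6]>>COC(=O)[c:8]1[cH:5][n:7](-c2cccc(F)c2)[n:6][n:3]1`. As drawn, from left to right, this step is a ring closure of an alpha-diazoimine to a 1,2,3-triazole.

One bond is new on the product side: N7-N6, and this is the bond that closes the ring. No bond is marked as breaking, and every pair of atoms joined on the left stays joined on the right. The reactant is a single open-chain molecule with two reacting groups, a diazo group and an imine, joined through C8. The diazo group runs from C8 through N3 to N6, with a formal positive charge on N3 and a formal negative charge on the outer nitrogen, N6. The imine double bond lies between C5 and N7. C8 also bears the methyl ester group, C5 bears one hydrogen, and N7 bears a phenyl ring with fluorine in the meta position. The product is also a single molecule, a triazole: a five-membered ring of two carbons and three nitrogens in an unbroken row. In one alternating drawing of this ring, N7-C5 and C8-N3 drop to single bonds and C5-C8 rises to a double bond. The formal charges of the diazo group are gone from the product. N3 and N6 are now ring nitrogens with no substituent, and N7 is the ring nitrogen that bears the fluorophenyl group.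

Geometries, harmonic frequencies and energies are all computed at B3LYP-D3(BJ)/def2-SVP in the gas phase; in this class one molecule becomes another; each reaction energy is the difference between the reactant and the product, each at its lowest located minimum: what the product side has, less what the reactant side has. A correction of +1.9 kcal/mol leads from this step's reaction energy of -13.2 kcal/mol in electronic energy to -11.3 kcal/mol with zero-point energy. Zero-point energy is what vibrations hold even at absolute zero; no molecule is gained or lost here, so the correction reflects stiffer or softer vibrations, not more or fewer of them. Over all 14,077 computed steps in which one molecule becomes another, whatever their class, none larger than 26 non-hydrogen atoms, the correction has a median of 0.0 kcal/mol, and four in five lie between -0.9 kcal/mol and +1.8 kcal/mol; a step of an unknown class can go by its electronic reaction energy alone, give or take 1.8 kcal/mol. Within the class, over 92 counted steps, the correction has its median at +2.1 kcal/mol; +1.8 kcal/mol to +2.5 kcal/mol holds four of five; the step told here stands inside that range. Knowing the class sharpens the estimate: add 2.1 kcal/mol to the electronic reaction energy of a further step to reach the one with zero-point energy, margin 0.4 kcal/mol, as far as that range reaches from the median; the margins told here describe the correction's spread, not the reaction energy's accuracy. Worked on this step, the rule by the count of molecules keeps -13.2 kcal/mol; computed: -11.3 kcal/mol; 1.9 kcal/mol apart, outside the count's margin of 1.8 kcal/mol. With the class's median instead, -13.2 kcal/mol plus 2.1 kcal/mol makes -11.1 kcal/mol, 0.2 kcal/mol away from the computed -11.3 kcal/mol, inside the class's margin of 0.4 kcal/mol; here the class's rule comes nearer.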